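Note to self, this step: `C(=C)CC1C(=O)c2c(cccc2)C(=O)C=1O[C@]1(C(c2ccccc2C(=O)C1=O)=O)C[CH:7]=[CH2:3].c1c(F)ccc(c1)[C:4]#[N+:1][O-:5]>>c1c2C(=O)C(=C(C(=O)c2ccc1)O[C@@]1(C(C(=O)c2c(C1=O)cccc2)=O)C[C@H:7]1[O:5][N:1]=[C:4]([CH2:3]1)c1ccc(cc1)F)CC=C`. On seeing these structures, the forecaster thought that both new bonds should be partly made at one transition state. The forecaster was given the drawings, the changing bonds, the method and what was asked, and no number.

Read left to right, the step is a cycloaddition of a nitrile oxide to a terminal alkene.

In the reactants, C7 and C3 make up the alkene of the allyl arm on the quaternary ring carbon. C4, N1 and O5 make up the nitrile oxide. In the product, C3-C4 and C7-O5 are new bonds, C7-C3 becomes single, and the C4-N1 triple bond becomes double. The product carries a new five-membered ring. The second allyl group is unchanged on the product side.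

The forecaster reasoned that the strongly exothermic step should have an early transition state. It expected the two new bonds to differ at that point. The forecaster reasoned that the dipole carbon C4 and the terminal carbon C3 should overlap well. It thought of the internal carbon C7 as the harder one for O5 to reach. The forecaster concluded that C3-C4 should be the shorter of the two forming bonds and that C7-O5 should be the longer.

For the barrier, the forecaster judged that the alkene should be out of conjugation with the carbonyl groups. It reasoned that the carbonyl neighbours and the oxygen on the quaternary centre should make the alkene a little poorer in electron density, and that this should have only a small effect on the barrier. It expected the para-fluorophenyl group to change little. The forecaster assumed that aryl conjugation and alkyl substitution should lower the barrier of a simple addition a bit. It pictured the extended ring and carbonyl surfaces of the large substrate making favourable dispersion and electrostatic contacts with the fluorophenyl ring at the transition state. The forecaster reasoned that in the gas phase these contacts should lower the barrier further.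

Now the calculation. Both energies and geometries rest on OrbMol v2, which is a neural network potential. The potential was fitted to ωB97M-V with def2-TZVPD. A small network taught on like steps at the potential's target DFT level corrected geometries and energies alike. Gas-phase electronic energy is meant, counted from the isolated molecules.

The height of this step comes out as a barrier of 12.6 kcal/mol. The blind forecast of 8.5 kcal/mol for the barrier proved 4.1 kcal/mol too low. The barrier belongs to one initial conformer.

The step as a whole carries a -52.6 kcal/mol reaction energy, between the separated, relaxed molecules of the two sides.

Next, the bonds. The charges and the Wiberg bond orders were taken from GFN2-xTB. Among the bonds present in the reactants, the computation gives a bond order of 1.69 for C7-C3 in the transition state, a bond order of 2.06 for C4-N1 and a bond order of 1.39 for N1-O5. On the two molecules, the substrate has given up electron density at the saddle point, and the fluorophenyl nitrile oxide has taken up electron density at the saddle point.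

For the new carbon-carbon bond, the computed structure shows a bond order of 0.26 for C3-C4 in the transition state and C3-C4 at 2.21 Å at the transition state. The forecast of 2.25 Å for C3-C4 came out 0.04 Å too long. On the product side there is C3-C4 at 1.50 Å at the product end.

The new carbon-oxygen bond on the product side shows C7-O5 measuring 1.45 Å at the product end of the path. The saddle point carries a bond order of 0.19 for C7-O5 at the saddle point and C7-O5 at 2.24 Å at the saddle. The guess of 2.42 Å for C7-O5 lay 0.18 Å too long.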